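`CC(=O)Oc1cccc(-[c:9]2[n:2][s:6][c:4](=O)[o:1]2)c1`

Let us draw this on the board and read off the neighbours. C9 carries a benzene ring with an acetate ester group at the meta position, and C9 is also bonded to N2 and O1. C4 sits between O1 and S6 and carries a carbonyl oxygen. N2 and S6 are bonded to each other. So the heterocycle is a five-membered ring. Here is the whole step: `CC(=O)Oc1cccc(-[c:9]2[n:2][s:6][c:4](=O)[o:1]2)c1>>CC(=O)Oc1cccc([C:9]#[N+:2][S-:6])c1.O=[C:4]=[O:1]`.

The step drawn here, read from left to right, is a loss of carbon dioxide from a 1,3,4-oxathiazol-2-one to a nitrile sulfide.

Reading the two sides against each other, we see that two bonds break, C9-O1 and S6-C4. C4-O1 gains double-bond character, and C4 leaves with its two oxygens as carbon dioxide. On the right-hand side, C9 and N2 are triply bonded, N2 bears a positive formal charge and S6 a negative one.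

What should happen, going by the structures alone? The forecaster reasoned that the electronic change alone would be uphill. It concluded that the barrier should call for strong heating. The forecaster expected S6-C4 to lengthen first. It reasoned that S6-C4 would be the longer and softer bond and that sulfur would readily carry the negative charge. It thought C9-O1 would give way as the fragments finally separated. The forecaster judged that an uphill change should give a transition state like the products, so it should be late. It expected a single saddle and one continuous stage with no hidden intermediate.

Now we walk the path. What follows is electronic energy at B3LYP-D3(BJ)/def2-SVP in the gas phase wherever nothing else is named, with each barrier counted from the minimum at the reactant end of the path. Bond orders are Wiberg bond orders in the IAO basis and charges are IAO charges. We put our pens on C9-O1 and S6-C4. 2% into the stretch of the path in which the bonds change, the electronic energy at B3LYP-D3(BJ)/def2-SVP in the gas phase stands at 5.9 kcal/mol above the minimum at the reactant end of the path; C9-O1 is 1.45 Å long (bond order 0.96), S6-C4 is 1.85 Å long (0.97).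

Where does the transition state lie on this stretch? The transition state lies at 49% of the stretch of the path in which the bonds change.

How high is that saddle? The calculation gives a barrier of 41.6 kcal/mol in electronic energy above the minimum at the reactant end of the path at ωB97M-V/def2-TZVP//B3LYP-D3(BJ)/def2-SVP in the gas phase. For the profile we are following, we have a barrier of 34.0 kcal/mol in electronic energy above the minimum at the reactant end of the path at B3LYP-D3(BJ)/def2-SVP in the gas phase. The blind forecast of 33.0 kcal/mol for the barrier in electronic energy above the minimum at the reactant end of the path at B3LYP-D3(BJ)/def2-SVP in the gas phase came out 1.0 kcal/mol too low, which counts as a hit.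

The blind forecast that the transition state would be late holds: judged by how far the bond changes have come at the transition state, 62% on average (under 40% early, over 60% late), the transition state is late; the per cent of the stretch says where it lies on the way, which is another measure.

Do the two breaking bonds go together, or one after the other? The blind forecast that S6-C4 would change before C9-O1 along the path does not hold: along the path C9-O1 changes before S6-C4. On the spacing of the two, C9-O1 is half changed at 32% of the stretch of the path in which the bonds change, and S6-C4 is half changed at 48% of that stretch. At the transition state, S6-C4 is less advanced than C9-O1.

Now the shape of the path as a whole. The blind forecast that the path would run in one stage holds: along the path the bonds change in one stage.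

We come back to C9-O1 and S6-C4 on the descent. 99% into the stretch of the path in which the bonds change, the electronic energy at B3LYP-D3(BJ)/def2-SVP in the gas phase stands at 19.1 kcal/mol above the minimum at the reactant end of the path; C9-O1 is 2.49 Å long (bond order 0.02), S6-C4 is 2.72 Å long (0.10).

The point at 99% of that stretch is not the path's end: its energy stands 10.4 kcal/mol above the minimum at the product end of the path. The calculation gives a reaction energy of 8.7 kcal/mol in electronic energy between the minima at the two ends of the path at B3LYP-D3(BJ)/def2-SVP in the gas phase.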